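The ring of `COC(=O)[c:8]1[cH:3][cH:5][cH:2]oc1=O` has six members, one of them an oxygen atom and one a carbonyl carbon bonded to that oxygen. On this ring, C8 bears the methyl ester group and stands next to the ring carbonyl carbon, so two carbonyl groups sit directly on C8. C2 carries a hydrogen atom and is bonded to the ring oxygen; C3 and C5 lie between C8 and C2, each with its hydrogen atom. In `[CH2:9]=[C:1](C)[N+](=O)[O-]`, C1 bears the nitro group and a methyl group, and C9 is the methylene end of the double bond C9-C1.

Written with labels, the reaction is `COC(=O)[c:8]1c(=O)o[cH:2][cH:5][cH:3]1.C[C:1]([N+](=O)[O-])=[CH2:9]>>COC(=O)[C@@:8]12C(=O)O[C@@H:2]([CH:5]=[CH:3]1)[C@@:1](C)([N+](=O)[O-])[CH2:9]2`. As drawn, from left to right, this step is a Diels-Alder reaction of a 2-pyrone with an alkene. Two bonds form, C8-C9 and C2-C1. The methylene end goes to the ester-bearing carbon, and the nitro-bearing carbon goes to the carbon next to the ring oxygen. In the drawn product C3-C5 rises to a double bond, and C8-C3, C5-C2 and C9-C1 each drop to a single bond. C8 and C2 are now bridgeheads, joined by three bridges of two atoms each: the lactone unit, C3-C5 and C9-C1. The ring oxygen and the ring carbonyl carbon remain bonded to each other, now as one of these bridges. C8 holds four carbon neighbours: the ester carbon, the ring carbonyl carbon, C3 and C9. The ester group stays on C8 and the nitro group stays on C1.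

In what follows, barriers are counted from the complex of the two partners; unless something else is named they are given in electronic energy, in the gas phase, at B3LYP-D3(BJ)/def2-SVP. Here charges are IAO charges and bond orders are Wiberg bond orders in the IAO basis. The distances to watch are those between C8 and C9 and between C2 and C1: 3% into the stretch of the path in which the bonds change, the electronic energy at B3LYP-D3(BJ)/def2-SVP in the gas phase stands at 9.5 kcal/mol above the complex of the two partners; C8-C9 is 2.60 Å long (bond order 0.07), C2-C1 is 2.74 Å long (0.04).

Where does the transition state lie? The transition state comes at 50% of the stretch of the path in which the bonds change. How far have the bond changes come there? Judged by how far the bond changes have come at the transition state, 41% on average (under 40% early, over 60% late), the transition state is central; the per cent of the stretch says where it lies on the way, which is another measure. How high does the transition state stand? The calculation gives a barrier of 22.4 kcal/mol in electronic energy above the complex of the two partners at B3LYP-D3(BJ)/def2-SVP in the gas phase. Beside it stands a barrier of 24.4 kcal/mol in electronic energy above the complex of the two partners at ωB97M-V/def2-TZVP//B3LYP-D3(BJ)/def2-SVP in the gas phase.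

Then C8-C9 and C2-C1 are again the bonds to look at: 98% into the stretch of the path in which the bonds change, the electronic energy at B3LYP-D3(BJ)/def2-SVP in the gas phase stands at 7.0 kcal/mol below the complex of the two partners; C8-C9 is 1.66 Å long (bond order 0.89), C2-C1 is 1.67 Å long (0.88). At 98% of that stretch the path is not yet at its end: the energy there lies 8.1 kcal/mol above the minimum at the product end of the path. The step has a -15.1 kcal/mol reaction energy in electronic energy between the minima at the two ends of the path at B3LYP-D3(BJ)/def2-SVP in the gas phase. On the same geometries the more reliable ωB97M-V/def2-TZVP gives this step a reaction energy of -24.1 kcal/mol.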